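There are three rings to sort out here: a benzene ring fused along one edge to a nitrogen ring that carries a ketone, and, at the far end of an alkyne tether, a separate saturated ring with two nitrogens. Here it is: `CCOC(=O)c1cn(CC)c2ccc(C#CC[N:2]3[CH2:1][CH2:4][NH:7][CH2:5][CH2:3]3)cc2c1=O` The fused pair also carries an ethyl group on its ring nitrogen and an ethyl ester next to the ketone. The alkyne hangs off the benzene ring and reaches, through a methylene, N2 of the saturated ring. The moving part is that saturated ring itself, C1-C4-N7-C5-C3-N2, with H7 sitting on N7. The motion is a piperazine ring passing out of its chair. The tether and the fused pair lie outside the moving part. The source of geometries and energies is OrbMol v2, which is a neural network potential.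

The forecaster treated the ring as a nitrogen version of the carbocyclic chair-to-twist inversion, with the barrier coming mainly from forcing ring torsions through eclipsing at a half-chair-like transition state. The shorter carbon–nitrogen bonds seemed to tighten the ring a little, while the nitrogens offered fewer eclipsing partners, and the forecaster let these cancel, putting the barrier near the carbocyclic one or a little lower. The propargylic methylene on N2 was taken to sit equatorial and stay pseudo-equatorial, and the slim alkyne pointing away looked almost free of steric cost. The ester and ethyl groups on the far ring were judged spectators, and H7 a minor player despite easy inversion at N7. The twist form, the forecaster reasoned, gave up the staggered arrangement and brought N2 and N7 closer, adding some lone-pair repulsion. A weak contact between H7 and the lone pair on N2 seemed able to offset part of that. On those grounds the end point was placed well up from the chair, with the barrier clearly beyond it.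

Now for the calculation, walking the path point by point. In the chair, H7 on N7 is equatorial. The ring starts as a chair and ends as a boat-like form. The step stops before the inverted chair, which was not computed. Ring shape first: in the chair the total pucker of the ring is 0.56 Å, at the top of the barrier 0.50 Å, in the boat-like form 0.68 Å. Then the nitrogens, starting with the one that holds the tether: the sum of the three bond angles at N2 goes from about 345° in the chair to 342° at the top of the barrier and to about 345° in the boat-like form. The angle sum at N7 moves from about 330° through 339° at the top of the barrier to about 330°. Now the energies. The scale is gas-phase electronic energy, from the starting form. The path crosses a saddle point 9.3 kcal/mol above the start. The path started from one starting conformer. The step ends 4.4 kcal/mol above its start. That leaves a barrier of 4.9 kcal/mol for the way back. The potential approximates ωB97M-V with def2-TZVPD. On to the scorecard. The forecast of 10.8 kcal/mol for the barrier turned out 1.5 kcal/mol too high. The forecast of 6.2 kcal/mol for end minus start lay 1.8 kcal/mol too high.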